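`C/[N+:4]([O-:6])=[CH:5]/c1ccc(F)cc1.C[C:7]#[C:3]Br`

Five atoms make up the ring in which the bonds change: C5, N4 and O6 from one molecule, C3 and C7 from the other, all in `C/[N+:4]([O-:6])=[CH:5]/c1ccc(F)cc1.C[C:7]#[C:3]Br>>C[N:4]1[O:6][C:7](C)=[C:3](Br)[C@H:5]1c1ccc(F)cc1`. On one side stands a nitrone: N4 carries a positive formal charge and a methyl group, O6 a negative formal charge, and N4 is double-bonded to C5. C5 holds one hydrogen and a phenyl ring with a fluorine para to C5. On the other side stands a small alkyne: C3 and C7 are the two ends of the triple bond, with a bromine on C3 and a methyl group on C7. C5-C3 forms between the nitrone carbon and the bromine-bearing alkyne carbon, and O6-C7 forms between the nitrone oxygen and the methyl-bearing alkyne carbon. In the same step C5-N4 drops to a single bond and C3-C7 drops to a double bond. The product has a new five-membered ring and is neutral as drawn. N4 and O6 have lost their formal charges, and C5 is now a stereocentre.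

A card (a summary in numbers, counted over reactions of one class) of this reaction's class rests on 57 reactions that we have computed ourselves; each is, as drawn, a 1,3-dipolar cycloaddition of a nitrone to an alkyne; they all pair a nitrone with a disubstituted alkyne. Energies are electronic energies at ωB97M-V/def2-TZVP//B3LYP-D3(BJ)/def2-SVP in the gas phase; a barrier counts from the separated molecules. The card's barriers: median 12.0 kcal/mol; eight in ten from 6.5 kcal/mol to 14.5 kcal/mol. On its own members, one left out at a time, the card's estimate errs by 2.3 kcal/mol on the mean and stays within two kcal/mol for 61% of them. The estimate for this reaction is 11.9 kcal/mol: the median of the members beside it. Computed for this reaction itself, the barrier is 14.1 kcal/mol. This reaction's barrier falls inside the span of eight of ten of the card's barriers. The estimate missed by 2.2 kcal/mol, too low; that is about as large as the card's mean error of 2.3 kcal/mol. At the saddle point, C5-C3: between 2.07 Å and 2.28 Å in eight of ten of the card's reactions, 2.20 Å by the card's estimate, 2.22 Å in the calculation; O6-C7: between 2.02 Å and 2.32 Å in eight of ten of the card's reactions, 2.12 Å by the card's estimate, 2.12 Å in the calculation.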